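The forecaster's first thought on seeing `[O-:5][c:8]1c(cc(CNc2c(c(C)nn2-c2ccccc2)C#N)cc1C)NC(CC)=O.c1c(ccc([CH2:2][Br:7])c1)F>>c1(ccc([CH2:2][O:5][c:8]2c(cc(CNc3c(c(C)nn3-c3ccccc3)C#N)cc2NC(CC)=O)C)cc1)F.[Br-:7]` was that the phenoxide oxygen O5 should attack C2 from behind as bromide leaves.

In kind, the step is an SN2 attack on an alkyl halide by an aryloxide. As drawn, C8 bears O5 and stands between the ring carbons that carry the amide nitrogen and a methyl group, while C2 is the benzylic carbon bonded to Br7. O5-C2 forms and C2-Br7 breaks.

The forecaster reasoned that the charge on O5 would spread into the ring and moderate the nucleophile. It reasoned that the neighbouring amide group would stabilise the anion and that this help would be partly given up as charge moved to bromide. Against that, the forecaster argued that the benzylic carbon would be a good substitution centre because the ring should delocalise charge in the transition state. It judged bromide to be an excellent leaving group. The forecaster concluded that the barrier should be higher than for a localised alkoxide.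

The lengths were approached from the energy of the reaction. The forecaster reasoned that the reaction should be exothermic because the carbon-oxygen bond would be strong and bromide would be a much weaker base than the phenoxide. It inferred a somewhat early transition state from that. The forecaster expected a stretched C2-Br7 bond and a forming O5-C2 bond that would remain long. It assumed that a benzylic transition state would be loose, and it expected fairly long values for both partial bonds.

Behind structures and energies stands OrbMol v2, which is a neural network potential. Values are gas-phase electronic energy, counted from the complex of the two partners, if nothing else is said.

For the step as drawn, the calculation returns a barrier of 13.5 kcal/mol. The blind forecast of 12.0 kcal/mol for the barrier proved 1.5 kcal/mol too low. The path was traced from one starting conformer.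

Turning to the geometry and the electrons of the saddle point, the charges and the Wiberg bond orders are those of GFN2-xTB. The computed structure shows a C2-Br7 bond order of 0.47 at the saddle, an O5-C2 bond order of 0.29 and a C8-O5 bond order of 1.28. The three atoms of the displacement stand with O5-C2-Br7 at 165° at the transition state. As to the two partners, the substrate has given up charge at the saddle point, and the fluorobenzyl bromide has taken up charge at the saddle point.

The breaking bond enters with C2-Br7 measuring 1.98 Å at the start of the path. Next comes C2-Br7 measuring 2.46 Å in the transition state. The forecast of 2.33 Å for C2-Br7 lay 0.13 Å too short.

The forming bond appears in its finished state as O5-C2 measuring 1.45 Å at the product end. Against this stands O5-C2 measuring 2.08 Å in the transition structure. The guess of 2.03 Å for O5-C2 was 0.05 Å too short. The potential approximates ωB97M-V/def2-TZVPD.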